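`CC[CH:4]=[C:7]=O.C1C[CH:2]=[CH:3]O1`

The bonds to make, C4-C3 and C7-C2, and the double bonds to give up, C4-C7 and C2-C3, are all labelled in `CC[CH:4]=[C:7]=O.C1C[CH:2]=[CH:3]O1>>CC[C@H:4]1[C:7](=O)[C@@H:2]2CCO[C@H:3]12`. The step drawn here, read from left to right, is a [2+2] cycloaddition of a ketene with an alkene to a cyclobutanone.

The ketene is `CC[CH:4]=[C:7]=O`. It is a chain of three atoms joined by two double bonds: C4, then C7, then the oxygen. C7, in the middle, bears nothing beyond C4 and that oxygen. C4 bears one hydrogen and an ethyl group, the one substituent on the ketene.

The alkene is `C1C[CH:2]=[CH:3]O1`, a five-membered ring of four carbons and one oxygen with one double bond, C2-C3. C3 bears one hydrogen and is bonded directly to the ring oxygen. C2 bears one hydrogen and is bonded to a ring methylene group. A second methylene group links that one to the ring oxygen.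

The labels fix which end pairs with which. C4, the ketene carbon with the ethyl group, bonds to C3, the ring carbon beside the oxygen. C7, the ketene carbon with the oxygen, bonds to C2. C4-C3 forms. C7-C2 forms. C4-C7 drops to a single bond. C2-C3 drops to a single bond. The carbon-oxygen double bond at C7 stands on both sides of the arrow, and no atom is lost.

What is new in the product, `CC[C@H:4]1[C:7](=O)[C@@H:2]2CCO[C@H:3]12`, is a four-membered ring of C4, C7, C2 and C3, which shares the C2-C3 bond with the five-membered ring. C7 is now a ring ketone carbon, and C4, C2 and C3 are stereocentres, each with its configuration as drawn.

Counted from the separated molecules; in this class two molecules meet at the saddle point; all at B3LYP-D3(BJ)/def2-SVP, geometries and harmonic frequencies too, as ideal gases at 298.15 K and 1 atm each. A Gibbs free energy of activation adds to the electronic barrier the changes in zero-point energy, thermal enthalpy and, times minus the temperature, entropy. 11.6 kcal/mol in electronic energy, 25.8 kcal/mol in free energy: a correction of +14.2 kcal/mol. By itself the entropy term is +13.2 kcal/mol: two molecules that moved freely are one unit at the saddle point, and that motion is now vibration. Four in five of 86 counted reactions of the class show a correction from +12.9 kcal/mol to +14.9 kcal/mol, median +14.1 kcal/mol; here it lies inside that range. For a further reaction of the class: its electronic barrier plus 14.1 kcal/mol, margin 1.2 kcal/mol: enough in at least four of five counted reactions. This reaction's own sum, 25.7 kcal/mol, misses the computed 25.8 kcal/mol by 0.1 kcal/mol: inside the margin.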